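How different is this step's barrier in two kinds of calculation, and what do I allow for on a next step of its class? Start from the reaction as drawn: `N#C/[CH:2]=[CH:3]\[CH2:1][N:6]=[N+:7]=[N-:5]>>N#C[C@H:2]([CH:3]=[CH2:1])[N:5]=[N+:7]=[N-:6]`. In the reactant the azide group stands on the methylene carbon C1 through N6, with N7 in the middle and N5 at its end. The cyano group stands on C2, the other reacting carbon, which bears one hydrogen and is double-bonded to C3. As drawn, from left to right, this step is a [3,3]-sigmatropic shift of an allylic azide (Winstein rearrangement). The bond N5-C2 forms and N6-C1 breaks. C1-C3 rises to a double bond and C3-C2 drops to a single bond. The product bears the azide group on C2 through N5, beside the cyano group and one hydrogen, and C1 is now a terminal methylene carbon. The geometries come from B3LYP-D3(BJ)/def2-SVP; the barriers, electronic energies in the gas phase, count from the reactant at its lowest located minimum. This step's barrier is 31.9 kcal/mol at B3LYP/def2-SVP and 29.4 kcal/mol at B3LYP-D3(BJ)/def2-SVP: it moves by -2.5 kcal/mol. In its class, 71 steps computed alike, the same change comes to -2.7 kcal/mol in the median and to between -3.1 kcal/mol and -2.0 kcal/mol in eight of ten: this step lies inside that span. For a next step of this class computed alike, add the class's median to its barrier at B3LYP/def2-SVP and allow 0.7 kcal/mol either way for the barrier at B3LYP-D3(BJ)/def2-SVP: of the steps counted, eight of ten or more bear that out. This step's own barriers, 31.9 kcal/mol at B3LYP/def2-SVP and 29.4 kcal/mol at B3LYP-D3(BJ)/def2-SVP, differ by 2.5 kcal/mol; the sum with the median, 29.2 kcal/mol, is 0.2 kcal/mol off, within the allowance. The 71 steps counted include this step.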